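`C[Si](C)(C)/[CH:6]=[CH:3]/[CH2:8][O:9][C:5](C)=[CH2:4]`

Let us start with the bonds, as you always do. One bond forms, C4-C6. One bond breaks, O9-C8. Around them the drawn structures change as well: C5-O9 rises to a double bond, C8-C3 rises to a double bond, C4-C5 drops to a single bond, and C3-C6 drops to a single bond. Write the reactant down, `C[Si](C)(C)/[CH:6]=[CH:3]/[CH2:8][O:9][C:5](C)=[CH2:4]`, and trace the chain with your finger: C4, C5, O9, C8, C3, C6. The trimethylsilyl group stands on C6, and a methyl group stands on C5. What comes out? The product is `C[Si](C)(C)[C@@H:6]([CH2:4][C:5](C)=[O:9])[CH:3]=[CH2:8]`, a ketone whose silicon-bearing carbon C6 now also carries a vinyl group made of C3 and C8.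

What does the saddle point look like? There the reacting atoms form a ring of six atoms, and its shape is a boat. The saddle point and the minima on both sides were optimised at B3LYP-D3(BJ)/def2-SVP in the gas phase; every other level you will meet today is a single point on those geometries.

Now the questions you need to carry with you. How high is the barrier at the geometry's own level? What does each of the other levels make of it? And which way, and by how much, does each one differ from the geometry's own level?

A convention before any number: energies are given in electronic energy at B3LYP-D3(BJ)/def2-SVP in the gas phase, unless something else is named, and a barrier is counted from the reactant at its lowest located minimum.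

Here are the barriers, one level after another: with the saddle point and the minima on both sides kept as optimised at B3LYP-D3(BJ)/def2-SVP, the barrier in electronic energy above the reactant at its lowest located minimum in the gas phase comes to 28.3 kcal/mol at B3LYP-D3(BJ)/def2-SVP, 27.4 kcal/mol at B3LYP-D3(BJ)/6-31G(d), 36.3 kcal/mol at M06-2X/6-31G(d), 34.9 kcal/mol at ωB97M-V/def2-TZVP, 33.4 kcal/mol at ωB97X-D/6-311+G(d,p) and 34.6 kcal/mol at ωB97X-D/def2-TZVP.

And the energy of the reaction itself? At the geometry's own level the calculation finds a reaction energy of -19.6 kcal/mol in electronic energy between the separate, relaxed molecules of the two sides at B3LYP-D3(BJ)/def2-SVP in the gas phase. With the other basis set on the same functional you get a reaction energy of -19.0 kcal/mol in electronic energy between the separate, relaxed molecules of the two sides at B3LYP-D3(BJ)/6-31G(d)//B3LYP-D3(BJ)/def2-SVP in the gas phase. Next in our order stands a reaction energy of -18.4 kcal/mol in electronic energy between the separate, relaxed molecules of the two sides at M06-2X/6-31G(d)//B3LYP-D3(BJ)/def2-SVP in the gas phase. Then comes a reaction energy of -19.1 kcal/mol in electronic energy between the separate, relaxed molecules of the two sides at ωB97M-V/def2-TZVP//B3LYP-D3(BJ)/def2-SVP in the gas phase. The remaining pair of levels gives a reaction energy of -20.7 kcal/mol in electronic energy between the separate, relaxed molecules of the two sides at ωB97X-D/6-311+G(d,p)//B3LYP-D3(BJ)/def2-SVP in the gas phase and a reaction energy of -19.1 kcal/mol in electronic energy between the separate, relaxed molecules of the two sides at ωB97X-D/def2-TZVP//B3LYP-D3(BJ)/def2-SVP in the gas phase.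

Now the shifts of the barrier, in the same order of levels, so keep your notes beside you. Set against B3LYP-D3(BJ)/def2-SVP, B3LYP-D3(BJ)/6-31G(d)//B3LYP-D3(BJ)/def2-SVP moves the barrier, counted from the reactant at its lowest located minimum, by 0.9 kcal/mol, which counts as about the same, both in electronic energy in the gas phase. Set against B3LYP-D3(BJ)/def2-SVP, M06-2X/6-31G(d)//B3LYP-D3(BJ)/def2-SVP raises the barrier, counted from the reactant at its lowest located minimum, by 8.0 kcal/mol, both in electronic energy in the gas phase. Set against B3LYP-D3(BJ)/def2-SVP, ωB97M-V/def2-TZVP//B3LYP-D3(BJ)/def2-SVP raises the barrier, counted from the reactant at its lowest located minimum, by 6.6 kcal/mol, both in electronic energy in the gas phase. What about the last two? Set against B3LYP-D3(BJ)/def2-SVP, ωB97X-D/6-311+G(d,p)//B3LYP-D3(BJ)/def2-SVP raises the barrier, counted from the reactant at its lowest located minimum, by 5.1 kcal/mol, both in electronic energy in the gas phase. Set against B3LYP-D3(BJ)/def2-SVP, ωB97X-D/def2-TZVP//B3LYP-D3(BJ)/def2-SVP raises the barrier, counted from the reactant at its lowest located minimum, by 6.3 kcal/mol, both in electronic energy in the gas phase.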